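The bonds to be broken in `O=[N+]([O-])c1cccc(-c2cccc(-[c:2]3[o:4][c:3](=O)[s:7][n:1]3)c2)c1>>O=[C:3]=[O:4].O=[N+]([O-])c1cccc(-c2cccc([C:2]#[N+:1][S-:7])c2)c1` are C2-O4 and S7-C3, and no pair of atoms that is apart in the reactant has to be joined. As drawn, from left to right, this step is a loss of carbon dioxide from a 1,3,4-oxathiazol-2-one to a nitrile sulfide.

The reactant is built around a five-membered ring, read round as C2, O4, C3, S7 and N1. C2 is bonded to O4 and N1 inside the ring and carries an aryl substituent outside it. C3 stands between O4 and S7 and carries a carbonyl oxygen, which has no label. The ring closes through a bond between sulfur and nitrogen, and the drawn structures keep this bond on both sides of the arrow. No atom of the ring bears a formal charge as drawn. The aryl substituent on C2 is a benzene ring. In the position meta to C2 it bears a second benzene ring, and this second ring has a nitro group meta to the bond between the two rings. None of these outer atoms is labelled, and they keep all their bonds in the step.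

Breaking C2-O4 and S7-C3 divides the ring into two fragments, one of two ring atoms, C3 and O4, and one of three, C2, N1 and S7. One molecule therefore gives two, and no hydrogen changes its place. C3-O4 rises to a double bond, and C3 now has double bonds to both its oxygens in carbon dioxide. In the other product the chain runs open from the aryl substituent: C2-N1 is drawn as a triple bond, N1 bears a formal positive charge, and S7, now bonded to nitrogen alone, stands at the end with a formal negative charge.

B3LYP-D3(BJ)/def2-SVP for energies, geometries and harmonic frequencies alike, an ideal gas at 298.15 K and 1 atm; in this class one molecule passes through the saddle point, and barriers count from the reactant at its lowest located minimum. The Gibbs free energy of activation is the electronic barrier plus the changes in zero-point energy and thermal enthalpy, plus the entropy term, which is minus the temperature times the change in entropy. A correction of -3.2 kcal/mol leads from 34.0 kcal/mol in electronic energy to 30.8 kcal/mol in free energy. The entropy term alone comes to -1.7 kcal/mol: a single molecule keeps its translation and nearly all its rotation on the way to the saddle point. In the 197 reactions counted for this class the median correction is -3.4 kcal/mol, four in five from -4.0 kcal/mol to -2.9 kcal/mol; here it lies inside that range. What to try on a further reaction of the class: take off 3.4 kcal/mol, allow a margin of 0.6 kcal/mol; at least four cases in five stayed inside that. Here: 30.6 kcal/mol with the median correction, 30.8 kcal/mol by the calculation: 0.2 kcal/mol apart, inside the margin.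

How often such an estimate holds was counted on some computed cases of the class; for further cases it may hold less often.

B3LYP-D3(BJ)/def2-SVP puts this step's electronic barrier too low: on the same geometries ωB97M-V/def2-TZVP gives 41.6 kcal/mol.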